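At the reactant end two molecules lie side by side, with nothing yet joined between them. One is the azide `N#CC[N:6]=[N+:2]=[N-:5]`, whose three nitrogens run N6, N2, N5 in a row; N6 carries the cyanomethyl group and N5 is the free end with the formal negative charge. The other is the enamide `CC(=O)N[C:3](C)=[CH2:9]`, in which C3 bears a methyl group and the acetamide nitrogen, while C9 is a plain methylene end.

What has to happen can be read from the product `CC(=O)N[C@@:3]1(C)[N:6](CC#N)[N:2]=[N:5][CH2:9]1`. N6-C3 forms and N5-C9 forms. These two links close a five-membered ring built from three nitrogens and two carbons. In the drawn structures C3-C9 drops to a single bond, and so does N6-N2. C3 ends up with four different neighbours and becomes a stereocentre.

That leaves several things open. How high is the climb? Where on the path does its top lie? How far have the two new bonds come there? Do all the changes belong to a single event, or is there a pause between them?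

Two conventions are needed for what comes next. On the energies: what follows is electronic energy at B3LYP-D3(BJ)/def2-SVP in the gas phase wherever nothing else is named, with each barrier counted from the complex of the two partners. On the bonds: by bond order is meant the Wiberg bond order in the IAO basis, by charge the IAO charge.

The question of one event or several comes up at once, since it decides how the path is to be read. In the calculation, along the path the bonds change in one stage. No intermediate needs to be looked for, then, and there is a single top to find.

Where is that top? The things to watch are the two gaps between the partners, from N6 to C3 and from N5 to C9, within the ring of five reacting atoms. The computed path shows that at 39% of the stretch of the path in which the bonds change the electronic energy at B3LYP-D3(BJ)/def2-SVP in the gas phase is 17.6 kcal/mol above the complex of the two partners, with N6-C3 at 2.29 Å (bond order 0.24), N5-C9 at 2.05 Å (0.42). This is the saddle point, and judged by how far the bond changes have come, the transition state is early.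

Each new bond can also be asked where it passes the midpoint of its own change. For the link at the substituted carbon, N6-C3 reaches half of its change at 63% of the stretch of the path in which the bonds change. For the link at the methylene end, N5-C9 reaches half of its change at 44% of that stretch.

What does the ring look like beyond the top? The same two distances are the ones to follow, now with the energy on the product side of the saddle point. Further on, at 75% of the stretch of the path in which the bonds change the electronic energy at B3LYP-D3(BJ)/def2-SVP in the gas phase is 3.2 kcal/mol above the complex of the two partners, with N6-C3 at 1.96 Å (bond order 0.59), N5-C9 at 1.58 Å (0.90).

How high, finally, is the climb as a single figure? The path's own level yields a barrier of 17.6 kcal/mol in electronic energy above the complex of the two partners at B3LYP-D3(BJ)/def2-SVP in the gas phase. On the same geometries, the second functional returns a barrier of 22.8 kcal/mol in electronic energy above the complex of the two partners at ωB97M-V/def2-TZVP//B3LYP-D3(BJ)/def2-SVP in the gas phase.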